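We stand at the reactant end of the path, with the whole step drawn on the board: `COC(=O)[C:5]1=[C:7](c2c(F)c(F)c(F)c(F)c2F)[N:10](C)[C:2](=[O:8])[C:3]1=[O:4]>>COC(=O)[C:5](/[C:7](c1c(F)c(F)c(F)c(F)c1F)=[N:10]/C)=[C:3]=[O:4].[C-:2]#[O+:8]`. As drawn, from left to right, this step is a loss of carbon monoxide from a pyrrole-2,3-dione to an imidoylketene.

Let us read the left-hand side slowly. The reactant holds a five-membered ring. Going round it we pass C5, C7, N10, C2 and C3. C5 carries the methyl ester group, C7 carries a phenyl ring with five fluorines on it, and N10 carries a methyl group. C5 and C7 are joined by a double bond. O8 sits on C2 and O4 sits on C3 as carbonyl oxygens, so the ring has two carbonyl carbons side by side, with C2 between N10 and C3.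

Now the right-hand side, where two molecules stand. One is carbon monoxide, made of C2 and O8 alone. The other keeps C3, C5, C7 and N10 in an open chain, with O4 on C3 and the ester group on C5. For C2 to leave, two ring bonds must break: N10-C2 and C2-C3. The drawing asks for changes elsewhere too: N10-C7 rises to a double bond, C3-C5 rises to a double bond, C2-O8 rises to a triple bond, and C5-C7 drops to a single bond. In the drawn product, C5, C3 and O4 stand in a row as the ketene group, and C7 with N10 makes up the imidoyl part.

We need two conventions to read the path. Energies are given in electronic energy at B3LYP-D3(BJ)/def2-SVP in the gas phase, unless something else is named, and a barrier is counted from the minimum at the reactant end of the path. Also, by bond order is meant the Wiberg bond order in the IAO basis, by charge the IAO charge.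

The bonds to watch are the two that C2 must give up. For C2 and its ring neighbours N10 and C3, at 2% of the stretch of the path in which the bonds change the electronic energy at B3LYP-D3(BJ)/def2-SVP in the gas phase is 10.0 kcal/mol above the minimum at the reactant end of the path, with N10-C2 at 1.44 Å (bond order 1.04), C2-C3 at 1.70 Å (0.79).

Where does the transition state lie? The transition state lies at 52% of the stretch of the path in which the bonds change. Judged by how far the bond changes have come, the transition state is late. The path runs in one stage.

How high is the pass? The calculation gives a barrier of 43.8 kcal/mol in electronic energy above the minimum at the reactant end of the path at B3LYP-D3(BJ)/def2-SVP in the gas phase. Beside it stands a barrier of 41.1 kcal/mol in electronic energy above the minimum at the reactant end of the path at ωB97M-V/def2-TZVP//B3LYP-D3(BJ)/def2-SVP in the gas phase.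

How far have N10-C2 and C2-C3 stretched at the transition state? At 52% of the stretch of the path in which the bonds change the electronic energy at B3LYP-D3(BJ)/def2-SVP in the gas phase is 43.8 kcal/mol above the minimum at the reactant end of the path, with N10-C2 at 2.10 Å (bond order 0.30), C2-C3 at 2.24 Å (0.26). The point at 52% of that stretch is not the path's end: its energy stands 10.7 kcal/mol above the minimum at the product end of the path. The step carries a reaction energy of 33.1 kcal/mol in electronic energy between the minima at the two ends of the path at B3LYP-D3(BJ)/def2-SVP in the gas phase. B3LYP-D3(BJ)/def2-SVP puts this step's reaction energy too high: on the same geometries ωB97M-V/def2-TZVP gives +23.7 kcal/mol.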